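What changes in this step, bond by bond, and what does its barrier tell me about a next step of its class?

Start with what the drawing holds: `C[N+:9](C)([CH2:2][CH:3]=[CH2:6])[O-:5]>>C[N:9](C)[O:5][CH2:6][CH:3]=[CH2:2]`. N9 carries a formal plus charge and bears two methyl groups, O5 with its formal minus charge, and the allyl chain through C2. C2 is a methylene carbon joined to C3, and C3 is joined by a double bond to the terminal methylene carbon C6. As drawn, from left to right, this step is a [2,3]-Meisenheimer rearrangement of an allylic amine oxide. C6-O5 forms at that terminal carbon and C2-N9 breaks, in the same step. C3-C2 rises to a double bond, and C6-C3 drops to a single bond. In the product `[CH2:2]=[CH:3][CH2:6][O:5][N:9](C)C` both formal charges are gone: N9 is a neutral amine nitrogen, O5 bears C6, and C2 is a terminal methylene carbon.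

Counted from the reactant at its lowest located minimum: electronic energies, gas phase, geometries from B3LYP-D3(BJ)/def2-SVP throughout. From B3LYP/def2-SVP to B3LYP-D3(BJ)/def2-SVP this step's barrier goes from 12.9 kcal/mol to 12.3 kcal/mol: by -0.6 kcal/mol. The median move among 91 steps of its class computed alike is -0.5 kcal/mol; eight of ten moves range from -1.2 kcal/mol to +0.2 kcal/mol: this step lies inside that span. In the median the class hardly moves, by -0.5 kcal/mol: what matters is the allowance; the B3LYP-D3(BJ)/def2-SVP barrier of a next step computed alike is estimated from its B3LYP/def2-SVP barrier by adding the class's median, and 0.7 kcal/mol is the allowance: no fewer than eight of ten counted steps lay within the allowance. Before anything is added, this step's two barriers stand 0.6 kcal/mol apart; the median puts the sum at 12.4 kcal/mol, a distance of 0.1 kcal/mol: within the allowance. This step is itself among the 91 steps counted. B3LYP-D3(BJ)/def2-SVP puts this step's barrier too low: on the same geometries ωB97M-V/def2-TZVP gives 23.4 kcal/mol.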